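`C/[C:3](O)=[C:5](O)\[N:4]=[CH:1]/N`

A methyl group and a hydroxyl group sit on C3, a hydroxyl group sits on C5, C1 bears one hydrogen and an amino group, and N4 stands between C5 and C1 in the reaction `C/[C:3](O)=[C:5](O)\[N:4]=[CH:1]/N>>C[C@@:3]1(O)[C@H:1](N)[N:4]=[C:5]1O`. A carbon-carbon bond forms, a carbon-nitrogen single bond becomes a double bond, a carbon-carbon double bond becomes a single bond and a carbon-nitrogen double bond becomes a single bond: this pattern the step shares with the other members of its class, steps that start from one molecule, all from a public data set, all recomputed alike. Membership goes by the changing bonds and by which of them share an atom, not by what else the molecule bears; the largest member has 10 non-hydrogen atoms. The reactant is an open chain: the double bond C5-C3 and the double bond C1-N4 are linked through the single bond C5-N4. C3 and C1 stand at the two ends of this stretch of four atoms. Reactant and product are isomers. C3-C1 forms and closes a four-membered ring. In the same step C5-C3 drops to a single bond, C1-N4 drops to a single bond, and C5-N4 rises to a double bond. New in the product `C[C@:3]1(O)[C:5](O)=[N:4][C@H:1]1N`, beside the ring, are two stereocentres: C3 now bears the methyl group, its hydroxyl group, C1 and C5, and C1 bears its hydrogen, its amino group, C3 and N4. C5 bears its hydroxyl group and the double bond to N4. Barriers from the minimum at the reactant end of the path, in electronic energy, in the gas phase, on geometries optimised at B3LYP-D3(BJ)/def2-SVP. This step's barrier reads 45.4 kcal/mol at B3LYP/def2-SVP and 45.5 kcal/mol at B3LYP-D3(BJ)/def2-SVP, a move by +0.1 kcal/mol. That move has a median of -0.3 kcal/mol in its class (289 steps computed alike) and runs from -0.8 kcal/mol to +0.1 kcal/mol in eight of ten: this step lies at the upper edge of that span. A small median move, -0.3 kcal/mol: the allowance is what to mind; what carries over to a next step computed alike is the barrier at B3LYP/def2-SVP plus the class's median, with an allowance of 0.5 kcal/mol, as an estimate of the barrier at B3LYP-D3(BJ)/def2-SVP: in the class itself that held for eight of ten or more of the steps. Taken as it is, this step's barrier at B3LYP/def2-SVP misses the one at B3LYP-D3(BJ)/def2-SVP by 0.1 kcal/mol; with the median added it reads 45.1 kcal/mol and misses by 0.4 kcal/mol: within the allowance; here the barrier at B3LYP/def2-SVP taken as it is lies nearer than the sum. This step is itself among the 289 steps counted.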